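What could the forecaster see? Two structures and the bonds that change. What it could not see was any energy, length, charge or bond order from the calculation. The step as drawn is `Fc1ccccc1[C:8]#[N+:2][S-:6].COC[C:3]#[CH:1]>>COC[c:3]1[s:6][n:2][c:8](-c2ccccc2F)[cH:1]1`. As drawn, from left to right, this step is a 1,3-dipolar cycloaddition of a nitrile sulfide to an alkyne. Partner A is `Fc1ccccc1[C:8]#[N+:2][S-:6]`, which bears N2, S6 and C8, and partner B is `[CH:1]#[C:3]COC`, which bears C1 and C3.

Read from the drawing, C8 joins C1 and S6 joins C3. The fluorophenyl group stands on C8, the methoxymethyl group stands on C3, and C1 keeps its hydrogen. The product is a five-membered ring with sulfur and nitrogen next to each other.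

What should the barrier be, and how should the saddle point look? The forecaster judged partner A to be a high-energy dipole that decomposes easily, and it expected that to ease the electronic part of the barrier. It expected a further cost in free energy as two molecules lose their freedom in coming together. The forecaster inferred its figure for the barrier from these two terms. The forecaster pictured C8 as the electrophilic end of the dipole and C1 as the exposed carbon of the alkyne. It expected C8-C1 to be the shorter forming bond at the saddle point. The forecaster reasoned that S6-C3 would stay longer because sulfur would form longer bonds and its bonding in the dipole would be weaker and more diffuse. The forecaster concluded that a strongly exergonic step from a high-energy dipole should pass an early saddle point, and it expected both forming bonds to stay long against their final ring values.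

Each of those claims needs a number behind it. The sceptic's opening question concerns the shape of the path: how many stages does it have? The path runs in one stage.

How long is the carbon-carbon contact at the saddle point? The optimised structure has C8-C1 at 2.26 Å at the transition state. The forecast of 2.25 Å for C8-C1 was 0.01 Å too short, which counts as a hit. The reference for that distance is C8-C1 at 1.44 Å at the product end of the path.

On the sulfur side, the saddle point keeps S6-C3 at 2.78 Å at the transition state, and the forecast of 2.50 Å for S6-C3 was 0.28 Å too short. Its own reference is S6-C3 at 1.73 Å at the product end of the path.

How much bonding stands behind those distances? A measure has to be named for that. The bond orders are of Wiberg's kind, in the IAO basis and the charges are IAO charges, at B3LYP-D3(BJ)/def2-SVP. The bond order of C8-C1 at the transition state, 0.24, and that of S6-C3, 0.20, are about the same. Partner A shows a C8-N2 bond order of 2.15 at the transition state, and partner B shows a C1-C3 bond order of 2.61.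

How much of the journey does that amount to? C8-C1 has covered 20% of the way to its product bond order, and S6-C3 has covered 17% of the way to its product bond order. The two forming bonds have made 18% of their change in bond order on average. Where on the path, then, does the saddle point sit? The blind forecast that the transition state would be early holds: the saddle point is early.

Has charge moved on the sulfur atom by that point? The calculation pairs S6 with a charge of -0.10 e at the reactant end of the path with S6 with a charge of 0.03 e at the transition state. And which pair of frontier orbitals stands closer? The gap from the HOMO of partner B to the LUMO of partner A at B3LYP-D3(BJ)/def2-SVP, 5.3 eV, is smaller than the gap from the HOMO of partner A to the LUMO of partner B at B3LYP-D3(BJ)/def2-SVP, 6.4 eV.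

Energies come next, and their footing has to be stated before any of them can be trusted: the level is ωB97M-V/def2-TZVP//B3LYP-D3(BJ)/def2-SVP in the gas phase and the energies are given in free energy (low modes after Grimme, 1 atm), unless something else is named; a barrier is counted from the separated molecules. What separates the two ends of the step? The calculation gives a reaction energy in free energy (low modes after Grimme, 1 atm) between the separate, relaxed molecules of the two sides at ωB97M-V/def2-TZVP//B3LYP-D3(BJ)/def2-SVP in the gas phase that comes to -70.4 kcal/mol.

What does a continuum medium do to the climb? Going from the gas phase to the SMD (solvation model based on density) continuum model of toluene at B3LYP-D3(BJ)/def2-SVP, in electronic energy, raises the barrier, counted from the separated molecules, by 1.9 kcal/mol. Going from the gas phase to the SMD (solvation model based on density) continuum model of acetonitrile at B3LYP-D3(BJ)/def2-SVP, in electronic energy, raises the barrier, counted from the separated molecules, by 2.4 kcal/mol.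

There remains the height itself, and a sceptic asks how much of it hangs on the choice of method. With the saddle point and the minima on both sides kept as optimised at B3LYP-D3(BJ)/def2-SVP, the barrier in free energy (low modes after Grimme, 1 atm) above the separated molecules in the gas phase comes to 19.1 kcal/mol at B3LYP-D3(BJ)/def2-SVP, 23.9 kcal/mol at M06-2X/6-311+G(d,p), 22.8 kcal/mol at M06-2X/6-31G(d), 20.2 kcal/mol at PBE0-D3(BJ)/def2-TZVP and 22.8 kcal/mol at ωB97M-V/def2-TZVP. The blind forecast of 27.0 kcal/mol for the barrier in free energy (low modes after Grimme, 1 atm) above the separated molecules at ωB97M-V/def2-TZVP//B3LYP-D3(BJ)/def2-SVP in the gas phase was 4.2 kcal/mol too high.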